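The two partners are `[N-:2]=[N+:7]=[O:4]` and `[CH2:6]=[C:3](OC(C)=O)C(=O)OC`. In the alkene, C3 carries an acetoxy group and a methyl ester, while C6 is a bare methylene, and a double bond joins the two carbons. In nitrous oxide, N7 stands in the centre, with N2 at one end and O4 at the other; as drawn, N2 bears the negative formal charge and N7 the positive one.

Each end of nitrous oxide can meet either alkene carbon, and this makes the fork. In one path O4 bonds to the substituted carbon C3 and N2 bonds to C6. This is the substituted carbon at oxygen path: `[N-:2]=[N+:7]=[O:4].COC(=O)[C:3](OC(C)=O)=[CH2:6]>>COC(=O)[C@:3]1(OC(C)=O)[O:4][N:7]=[N:2][CH2:6]1`. In the other path N2 bonds to C3 and O4 bonds to C6. This is the substituted carbon at nitrogen path: `[N-:2]=[N+:7]=[O:4].COC(=O)[C:3](OC(C)=O)=[CH2:6]>>COC(=O)[C@@:3]1(OC(C)=O)[N:2]=[N:7][O:4][CH2:6]1`. On either path two new bonds form, C3-C6 drops to a single bond, O4-N7 drops to a single bond, and a ring of five atoms closes.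

The forecaster reasoned that N2 would be the nucleophilic end of the dipole and O4 the bond-reluctant end, though it was probably mistaken about the nucleophilic end, which in nitrous oxide is usually taken to be the oxygen. It reasoned that the acetoxy and ester groups would stabilise any partial charge building at C3. The forecaster argued that the short, strongly forming bond should run from N2 to the exposed methylene C6. O4 would then reach the carbon best able to bear positive charge. The forecaster reasoned that the rival path would force the nitrogen bond onto C3 against its two groups and would leave the oxygen on a methylene with no electronic help. The forecaster expected that both influences would point the same way and that the substituted carbon at oxygen path would have the clearly lower barrier.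

What follows is electronic energy at ωB97M-V/def2-TZVP on geometries from B3LYP-D3(BJ)/def2-SVP in the gas phase wherever nothing else is named, with each barrier counted from the separated molecules. On the order of the two barriers, the blind forecast that the substituted carbon at oxygen path would have the lower barrier holds: the barrier in electronic energy above the separated molecules at ωB97M-V/def2-TZVP//B3LYP-D3(BJ)/def2-SVP in the gas phase on the substituted carbon at oxygen path, 30.0 kcal/mol, is lower than that on the substituted carbon at nitrogen path, 31.2 kcal/mol. The blind forecast of 3.0 kcal/mol for the gap by which the substituted carbon at oxygen path would lie below the other, both barriers taken in electronic energy above the separated molecules at ωB97M-V/def2-TZVP//B3LYP-D3(BJ)/def2-SVP in the gas phase, came out 1.8 kcal/mol too large, which counts as a hit.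

Both transition states have the reacting atoms in a ring of five atoms, and in both the carbonyl group of the methyl ester is s-cis to the reacting C3-C6 double bond. At the saddle point of the substituted carbon at oxygen path the forming bonds are O4-C3 and N2-C6, and the optimised structure shows lengths of 2.18 Å for O4-C3 and 1.89 Å for N2-C6 at the transition state of the substituted carbon at oxygen path. Across the fork the forming bonds are O4-C6 and N2-C3, and the saddle point has lengths of 1.94 Å for O4-C6 and 2.09 Å for N2-C3 at the transition state of the substituted carbon at nitrogen path.

Placed side by side, the barrier in electronic energy above the separated molecules at ωB97M-V/def2-TZVP//B3LYP-D3(BJ)/def2-SVP in the gas phase of the substituted carbon at oxygen path lies 1.2 kcal/mol below that of the substituted carbon at nitrogen path. The substituted carbon at oxygen path is favoured over the substituted carbon at nitrogen path, of the paths computed.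

How far have the forming bonds come at each saddle point? Bond orders are Wiberg bond orders in the IAO basis, at B3LYP-D3(BJ)/def2-SVP. In that measure, the mean share of their change in bond order that the two forming bonds have made at the transition state of the substituted carbon at nitrogen path, 43%, and that at the transition state of the substituted carbon at oxygen path, 39%, are about the same. How evenly do the two forming bonds share their change? The synchronicity at the transition state of the substituted carbon at oxygen path, 0.69, is smaller than that at the transition state of the substituted carbon at nitrogen path, 0.94. Within the substituted carbon at oxygen path, at the transition state of the substituted carbon at oxygen path, O4-C3 is less advanced than N2-C6. Along the reaction coordinate, the transition state of the substituted carbon at oxygen path is early, whereas the transition state of the substituted carbon at nitrogen path is central. Beyond the saddle points lie the two rings, and for them the reaction energy in electronic energy between the separate, relaxed molecules of the two sides at ωB97M-V/def2-TZVP//B3LYP-D3(BJ)/def2-SVP in the gas phase on the substituted carbon at nitrogen path, -9.6 kcal/mol, is higher than that on the substituted carbon at oxygen path, -14.6 kcal/mol. A second energy comparison of the two saddle points stands beside the first: the barrier in electronic energy above the separated molecules at B3LYP-D3(BJ)/def2-SVP in the gas phase on the substituted carbon at nitrogen path, 26.4 kcal/mol, is higher than that on the substituted carbon at oxygen path, 23.7 kcal/mol.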